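`Br[c:4]1[cH:5][cH:9]o[cH:1]1.FC(F)(F)/[N:3]=[CH:8]/c1ccccc1`

What does exchanging the trifluoromethyl group on N3 of the imine for a cyanomethyl group do to the barrier of its cycloaddition with the bromofuran, and what differs at the transition state?

The trifluoromethyl member is drawn as `Br[c:4]1[cH:5][cH:9]o[cH:1]1.FC(F)(F)/[N:3]=[CH:8]/c1ccccc1>>FC(F)(F)[N:3]1[C@H:1]2O[C@H:9]([CH:5]=[C:4]2Br)[C@@H:8]1c1ccccc1`. The cyanomethyl member keeps the furan `Br[c:4]1[cH:5][cH:9]o[cH:1]1` and has the imine `N#CC/[N:3]=[CH:8]/c1ccccc1` in place of `FC(F)(F)/[N:3]=[CH:8]/c1ccccc1`. On the furan, C1 and C9 are the carbons bound to the ring oxygen, C4 next to C1 carries the bromine, and C5 carries a hydrogen. In the imine, C8 carries the phenyl group and is double-bonded to N3, and N3 carries the group that varies. Two bonds form, C9-C8 and C1-N3. C5-C4 rises to a double bond, and C9-C5, C4-C1 and C8-N3 each drop to a single bond. The varied group sits directly on N3, an atom that gains a bond. In the trifluoromethyl member N3 is bound to a carbon with three fluorines; in the cyanomethyl member N3 is bound to a methylene that carries the cyano group.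

From these structures the forecaster reasoned that the barrier would depend mainly on how strongly the group on nitrogen would pull electron density out of the imine double bond. The cyano group was thought to reach N3 only by induction across the methylene. The trifluoromethyl group bonded directly to N3 should make C8 considerably more electrophilic. The forecaster expected the trifluoromethyl member to have the lower barrier and guessed the size of the gap as well.

Unless something else is named, an energy here is an electronic energy at ωB97M-V/def2-TZVP on geometries from B3LYP-D3(BJ)/def2-SVP in the gas phase and a barrier is counted from the separated molecules. The blind forecast that the trifluoromethyl member would have the lower barrier holds: the barrier in electronic energy above the separated molecules at ωB97M-V/def2-TZVP//B3LYP-D3(BJ)/def2-SVP in the gas phase for the trifluoromethyl member, 24.0 kcal/mol, is lower than that for the cyanomethyl member, 29.2 kcal/mol. As to the size of the effect, the blind forecast of 3.0 kcal/mol for the gap by which the trifluoromethyl member would lie below the other, both barriers taken in electronic energy above the separated molecules at ωB97M-V/def2-TZVP//B3LYP-D3(BJ)/def2-SVP in the gas phase, came out 2.2 kcal/mol too small. Going from the trifluoromethyl member to the cyanomethyl member, the barrier in electronic energy above the separated molecules at ωB97M-V/def2-TZVP//B3LYP-D3(BJ)/def2-SVP in the gas phase of the cyanomethyl member lies 5.2 kcal/mol above that of the trifluoromethyl member.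

Now the two transition states. Here the charges are IAO charges and the bond orders are of Wiberg's kind, in the IAO basis, at B3LYP-D3(BJ)/def2-SVP. The transition state is central in both members. The group sits on N3, and the bond to ask about next is C1-N3: C1-N3 at the transition state of the trifluoromethyl member, 2.11 Å, is longer than that bond at the transition state of the cyanomethyl member, 1.88 Å. Turning to C9-C8, C9-C8 at the transition state of the cyanomethyl member, 2.16 Å, is longer than that bond at the transition state of the trifluoromethyl member, 1.96 Å.

The charges on the reacting atoms come next. At N3, the atom that carries the group, the charge on N3 at the transition state of the cyanomethyl member, -0.29 e, is more positive than that at the transition state of the trifluoromethyl member, -0.38 e. At its neighbour C8, the charge on C8 at the transition state of the cyanomethyl member, -0.04 e, is more negative than that at the transition state of the trifluoromethyl member, 0.00 e. On the furan side, the charge on C1 at the transition state of the trifluoromethyl member, 0.12 e, and that at the transition state of the cyanomethyl member, 0.12 e, are about the same.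

At the end of the step, the reaction energy in electronic energy between the separate, relaxed molecules of the two sides at ωB97M-V/def2-TZVP//B3LYP-D3(BJ)/def2-SVP in the gas phase for the trifluoromethyl member, -6.0 kcal/mol, is lower than that for the cyanomethyl member, -3.5 kcal/mol. For comparison on the barrier, the barrier in electronic energy above the separated molecules at B3LYP-D3(BJ)/def2-SVP in the gas phase for the trifluoromethyl member, 22.2 kcal/mol, is lower than that for the cyanomethyl member, 25.6 kcal/mol.

Which distance at the transition state goes with the barrier in this pair?

In this pair the lower barrier in electronic energy above the separated molecules at ωB97M-V/def2-TZVP//B3LYP-D3(BJ)/def2-SVP in the gas phase goes with the longer C1-N3 distance at the transition state.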